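Bonds that form and break come first, and here is the whole step to read them from: `[CoH:4]<-1(<-[CH2:1]=[CH:6]1[C@H](/C=C/c1ccccc1CN(C)C)c1c(cc(Cl)cc1)Cl)(<-[C-:2]#[O+])(<-[P:5](C)(C)c1ccccc1)<-[C-]#[O+]>>[Co:4]([C@H:6]([C@H](/C=C/c1ccccc1CN(C)C)c1ccc(Cl)cc1Cl)[CH3:1])(<-[C-]#[O+])(<-[P:5](C)(c1ccccc1)C)<-[C-:2]#[O+]`

C1-H4 forms while Co4-H4 and Co4-C1 turn into an agostic contact. The drawing shows an insertion of an alkene into a cobalt-hydrogen bond that gives the branched alkyl.

Take the start drawing and read what sits on the metal. The ligands on Co4 at the start include dimethylphenylphosphine and two carbon monoxide ligands. Besides those, H4 sits directly on Co4, and the alkene C1-C6 holds on side-on through both of its carbons. C1 is the terminal methylene of that alkene, and C6 carries the substituent. That substituent is a stereogenic carbon bearing a dichlorophenyl ring and an alkenyl arm, and the arm ends in an aryl ring with a dimethylaminomethyl group on it.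

Now the end drawing. C6 sits on Co4 through a sigma bond, C1 has become a methyl group carrying the former H4, and the metal keeps its phosphine and its carbonyls. The atoms doing the moving are H4, C1, C6 and the metal. The dichlorophenyl ring and the long arm ride along as spectators, and the amine stays off the metal in both drawings.

OrbMol v2 (a neural network potential) gave the energies and structures; OrbMol v2 imitates ωB97M-V/def2-TZVPD, and a small network taught at this level on similar steps corrected geometries and energies alike.

The drawing leaves several things open, and I want them answered before touching any lengths. Does the alkene have to turn before H4 can reach C1? At the start the alkene is already lined up with the bond from Co4 to H4. Which ligand stands across the metal from H4, and does it stay there? On Co4, P5 starts opposite H4, and at the end it still stands opposite H4. What spin state did the complex carry? All three points were calculated as singlets. Were other placements of the ligands around cobalt tried? One arrangement of the ligands was computed. And what about the rest of the molecule, with its other alkene, its chlorine atoms and its amine? No other reactive group of the molecule was tried. Does the metal lose all touch with C1 and H4 once the new bond is made? At the end H4 and C1 are held by Co4 in an agostic contact that is not drawn.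

Now the shape, beginning with the bond being made. C1-H4 is 1.63 Å in the transition structure and 1.24 Å at the end. Then the bonds to the metal. Co4-H4 runs from 1.47 Å at the start to 1.49 Å in the transition structure and to 1.62 Å at the end. Co4-C1 moves from 2.22 Å at the start to 2.13 Å at the saddle and to 2.14 Å at the end. At the transition state C6-C1 is 1.40 Å; it is 1.36 Å at the start and 1.46 Å at the end. Co4-C6 is 2.09 Å at the transition state and 1.99 Å at the end. For the ligands that stay on the metal, Co4-P5 is 2.17 Å in the transition state, against 2.20 Å at the start and 2.14 Å at the end, and Co4-C2 passes from 1.76 Å at the start to 1.78 Å in the transition state and to 1.81 Å at the end.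

Gas-phase electronic energy is meant, counted from the first minimum. The path from the start runs over a saddle point 2.3 kcal/mol above the start. A single starting conformer stands behind the barrier. The end lies at -0.5 kcal/mol against the start, which counts as level. In one direction, forward or back, the barrier lies near the error of the method. Electronic energies hold no zero-point energy, and a hydrogen moves in this step. Just this step of the cycle was calculated. The drawing fixed which carbon ends on cobalt, and the calculation did not choose it.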